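How much of the new ring already exists at the transition state of this step? The reaction as drawn, for future me: `O=C(C(F)(F)F)[C:3]#[N+:7][S-:8].FC(F)(F)Oc1ccc([C:5]#[N:4])cc1>>O=C(C(F)(F)F)[c:3]1[n:7][s:8][c:5](-c2ccc(OC(F)(F)F)cc2)[n:4]1`. The step drawn here, read from left to right, is a 1,3-dipolar cycloaddition of a nitrile sulfide to a nitrile. Partner A is `O=C([C:3]#[N+:7][S-:8])C(F)(F)F`, which bears C3, N7 and S8, and partner B is `[N:4]#[C:5]c1ccc(OC(F)(F)F)cc1`, which bears N4 and C5.

Read the drawing carefully. In partner A, C3 is triple-bonded to N7, N7 has the positive formal charge and S8 the negative one. C3 also bears a carbonyl group, and that carbonyl carbon carries a trifluoromethyl group. In partner B, N4 and C5 make up the cyano group, and C5 sits on a benzene ring with a trifluoromethoxy group in the para position. Follow the atoms round the product ring: C3, N7, S8, C5, N4, then back to C3. Two bonds form, C3-N4 and S8-C5, and nothing breaks as drawn.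

Questions to keep in mind. How long are the two new contacts at the saddle point? How far has each bond come? What remains of the two triple bonds? Who pays for the bending, and how high is the barrier?

Geometry goes at the start. The optimised saddle point has lengths of 1.99 Å for C3-N4 and 2.88 Å for S8-C5 at the transition state. The finished ring has C3-N4 measuring 1.36 Å at the product end of the path and S8-C5 measuring 1.76 Å.

Now the bonding. Note that the bond orders are of Wiberg's kind, in the IAO basis and the charges are IAO charges, at B3LYP-D3(BJ)/def2-SVP. The bond order of C3-N4 at the transition state, 0.33, is larger than that of S8-C5, 0.17. In terms of progress, C3-N4 has made 26% of its change in bond order at the transition state, and S8-C5 has made 14% of its change in bond order. The two forming bonds have made 20% of their change in bond order on average, and the transition state is early. The two bonds drawn as triple on the left carry a bond order of 2.09 for C3-N7 at the transition state and a bond order of 2.59 for N4-C5. Does anything sit between the two ends of this path? The path has a single stage.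

Next, the energy convention: energies are given in enthalpy at ωB97M-V/def2-TZVP//B3LYP-D3(BJ)/def2-SVP in the gas phase, unless something else is named, and a barrier is counted from the separated molecules. How high is the climb? The calculation gives a barrier in enthalpy above the separated molecules at ωB97M-V/def2-TZVP//B3LYP-D3(BJ)/def2-SVP in the gas phase that comes to 7.9 kcal/mol.

Which partner pays for the bending? The electronic distortion energy of partner B at B3LYP-D3(BJ)/def2-SVP in the gas phase, 3.4 kcal/mol, is smaller than that of partner A, 14.5 kcal/mol. The bookkeeping is worth writing down: the 14.5 kcal/mol of electronic energy to distort partner A, the 3.4 kcal/mol of electronic energy to distort partner B and the electronic interaction energy of -14.2 kcal/mol between them add up to the barrier of 3.7 kcal/mol in electronic energy above the separated molecules at B3LYP-D3(BJ)/def2-SVP in the gas phase.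

Where does the step end? Computed for the whole step, there is a reaction energy in enthalpy between the separate, relaxed molecules of the two sides at ωB97M-V/def2-TZVP//B3LYP-D3(BJ)/def2-SVP in the gas phase that comes to -60.6 kcal/mol.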